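Take the structures as drawn and look at what sits on or next to the reacting atoms: `C[C:4]#[N+:6][CH2-:8].C[C:7]#[C:5]c1ccco1>>C[C:4]1=[N:6][CH2:8][C:7](C)=[C:5]1c1ccco1`. The step drawn here, read from left to right, is a 1,3-dipolar cycloaddition of a nitrile ylide to an alkyne.

What do you see on the ylide, `[CH2-:8][N+:6]#[C:4]C`? Three of its atoms react: C4, N6 and C8. C4 bears a methyl group and is joined to N6 by a triple bond. N6 stands in the middle with a formal positive charge. C8 is a methylene end, with two hydrogens and the formal negative charge.

And the alkyne, `C[C:7]#[C:5]c1ccco1`? Its triple bond runs between C5 and C7, and each of these two carbons carries one substituent and no hydrogen. C7 bears a methyl group. C5 bears a furan ring, attached through the ring carbon next to the oxygen, which puts that oxygen two bonds away from C5. The furan ring and both methyl groups take no part in the bond changes as drawn.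

Which atoms pair up? The labels tell you: C4 meets C5, and C8 meets C7. Two bonds form, C4-C5 and C8-C7, each between two carbon atoms. The C5-C7 triple bond of the alkyne is a double bond in the product.

What is new in the product, `C[C:4]1=[N:6][CH2:8][C:7](C)=[C:5]1c1ccco1`? A five-membered ring of C4, N6, C8, C7 and C5, with no formal charge on N6 or C8. C4 keeps its methyl group and now has a double bond to N6, and C8 is a methylene group between N6 and C7.

Counted from the separated molecules: electronic energies, gas phase, geometries from B3LYP-D3(BJ)/def2-SVP throughout. This step's barrier reads 5.3 kcal/mol at B3LYP-D3(BJ)/def2-SVP and 7.7 kcal/mol at B3LYP-D3(BJ)/def2-TZVP, a move by +2.4 kcal/mol. The 50 steps of its class computed alike show +1.6 kcal/mol in the median for that change, eight of ten between +1.3 kcal/mol and +2.2 kcal/mol: this step lies over the upper end of that span. The barrier at B3LYP-D3(BJ)/def2-SVP with the class's median added came within 0.6 kcal/mol of the barrier at B3LYP-D3(BJ)/def2-TZVP in eight of ten or more of these steps: allow for as much on a next step of the class. For this step the sum did not come within the allowance: 6.9 kcal/mol, 0.8 kcal/mol from its barrier at B3LYP-D3(BJ)/def2-TZVP; with nothing added the two barriers lie 2.4 kcal/mol apart; this step is itself among the 50 steps counted.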